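The step `Brc1ccc([C:3]2=[CH:9][CH2:4][CH2:1]2)cc1>>Brc1ccc([C:3]([CH:9]=[CH2:4])=[CH2:1])cc1` has one bond to break, C4-C1, and three to change in order: C4-C9 and C3-C1 become double bonds, and C9-C3 becomes a single bond. As drawn, from left to right, this step is an electrocyclic ring opening of a cyclobutene.

The reactant is a cyclobutene with one substituent. Its four ring atoms run C3, C9, C4, C1 and back to C3. C3 and C9 are the two alkene carbons, joined by the one double bond of the ring. C4 and C1 are the two saturated ring carbons, each a methylene group, and they are bonded to each other. C4-C1 is the ring bond opposite C9-C3. C3 carries the substituent, a benzene ring with a bromine atom para to the point of attachment, and it bears no hydrogen. C9 bears one hydrogen. The aryl group stands at one end of the ring double bond, with C1 as its neighbour in the ring. The benzene ring and the bromine atom lie outside the set of atoms whose bonds change: the carbon-bromine bond and the bond from C3 to the benzene ring are drawn the same on both sides. The two structures are isomers, with the same atoms on each side.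

The product is an open-chain diene whose chain runs C1, C3, C9, C4, with the new double bonds C3-C1 and C4-C9 joined through C9-C3. C3 now bears the aryl group on an inner carbon of the chain, C9 is the other inner carbon with its one hydrogen, and C1 and C4 are now the methylene ends.

Gas phase, electronic energies, barriers from the reactant at its lowest located minimum; the geometries come from B3LYP-D3(BJ)/def2-SVP. From B3LYP-D3(BJ)/def2-SVP to ωB97M-V/def2-TZVP this step's barrier goes from 35.5 kcal/mol to 37.1 kcal/mol: by +1.6 kcal/mol. The 208 steps of its class computed alike show +3.4 kcal/mol in the median for that change, eight of ten between +1.7 kcal/mol and +4.7 kcal/mol: this step lies under the lower end of that span. Add the class's median to a barrier at B3LYP-D3(BJ)/def2-SVP: in eight of ten or more of these steps the sum lay within 1.7 kcal/mol of the barrier at ωB97M-V/def2-TZVP; on a next step of the class allow for as much. On this step itself 35.5 kcal/mol with the median added gives 38.9 kcal/mol, 1.8 kcal/mol from the 37.1 kcal/mol at ωB97M-V/def2-TZVP: outside that allowance.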